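`C[S@:5](=[O:4])[CH2:2]/[CH:1]=[CH:8]/c1cccnc1`

The reactant carries three groups on its sulfur S5, namely a methyl group, the oxygen O4 and the methylene carbon C2, and it carries a pyridine ring on the alkene carbon C8, in the reaction as drawn: `C[S@:5](=[O:4])[CH2:2]/[CH:1]=[CH:8]/c1cccnc1>>C[S:5][O:4][C@H:8](c1cccnc1)[CH:1]=[CH2:2]`. As drawn, from left to right, this step is a [2,3]-sigmatropic rearrangement of an allylic sulfoxide or selenoxide (the Mislow-Evans type).

The sulfur S5 is a stereocentre in the drawing, with its configuration marked, and O4 is drawn doubly bonded to it. No formal charge is drawn on any atom. C2 is joined to S5 and to C1. C1 carries one hydrogen and a double bond to C8, and that double bond is drawn trans, with C2 and the pyridine ring on opposite sides of it. C8 bears one hydrogen and the pyridine ring, which is attached through the ring carbon meta to its nitrogen. The ring nitrogen stands outside the reacting atoms, and so does the methyl group on S5. The reacting atoms are S5, O4, C2, C1 and C8. One bond forms, C8-O4, and one breaks, C2-S5. Three others change their order: C1-C2 rises to a double bond, C8-C1 drops to a single bond, and S5-O4 drops to a single bond. At the saddle point the reacting atoms form a ring of five atoms. In the product, O4 bridges S5 and C8, and S5 keeps its methyl group and carries no stereo mark. C8 is a new stereocentre bearing O4, the pyridine ring, C1 and one hydrogen, and C1 and C2 now make a terminal vinyl group.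

Both barriers are electronic energies in the gas phase, counted from the reactant at its lowest located minimum, on geometries from B3LYP-D3(BJ)/def2-SVP. The barrier of this step: 14.1 kcal/mol at B3LYP/def2-SVP; 12.4 kcal/mol at B3LYP-D3(BJ)/def2-SVP; the move, -1.7 kcal/mol. In its class, 99 steps computed alike, the same change comes to -0.8 kcal/mol in the median and to between -1.5 kcal/mol and +0.1 kcal/mol in eight of ten: this step lies under the lower end of that span. For a next step of this class computed alike: add the class's median to the barrier at B3LYP/def2-SVP and allow for 0.9 kcal/mol: in eight of ten or more of these steps the sum lay that near the barrier at B3LYP-D3(BJ)/def2-SVP. This step's own sum, 13.3 kcal/mol, misses its barrier at B3LYP-D3(BJ)/def2-SVP by 0.9 kcal/mol: within the allowance; the allowance is the longer of the span's two sides, so a step beyond the span's nearer end can still lie within the allowance; taken as it is, the barrier at B3LYP/def2-SVP misses that at B3LYP-D3(BJ)/def2-SVP by 1.7 kcal/mol; this step is one of the 99 steps counted. On the same geometries the more reliable ωB97M-V/def2-TZVP gives this step a barrier of 26.0 kcal/mol.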